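`O=c1o[c:7](-c2ccccc2)[cH:1][cH:4][cH:8]1.C[C:2]#[CH:9]`

A phenyl group sits on C7 of the ring and a methyl group sits on C2 of the alkyne in the reaction as drawn: `O=c1o[c:7](-c2ccccc2)[cH:1][cH:4][cH:8]1.C[C:2]#[CH:9]>>C[C:2]1=[CH:9][C@:7]2(c3ccccc3)OC(=O)[C@H:8]1[CH:4]=[CH:1]2`. As drawn, from left to right, this step is a Diels-Alder reaction of a 2-pyrone with an alkyne.

The pyrone `O=c1[cH:8][cH:4][cH:1][c:7](-c2ccccc2)o1` is a six-membered ring holding one oxygen, with a carbonyl carbon on one side of that oxygen and C7 on the other. C8 carries one hydrogen and is bonded to the carbonyl carbon. C1 and C4 each carry one hydrogen and lie between C7 and C8. The alkyne `[CH:9]#[C:2]C` is propyne, and its C9 end carries a hydrogen.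

The product `C[C:2]1=[CH:9][C@@:7]2(c3ccccc3)[CH:1]=[CH:4][C@@H:8]1C(=O)O2` is a bicyclic lactone. Two new bonds appear in it, C8-C2 and C7-C9, and no pair of atoms bonded in the reactants comes apart. C2-C9, a triple bond in the alkyne, is a double bond in the product. Drawn with alternating bonds, the pyrone ring has double bonds at C1-C7 and C8-C4; each drops to a single bond, and C4-C1 rises to a double bond.

C7 ends up bearing the phenyl group, the ring oxygen, C1 and C9. C8 bears its hydrogen, the carbonyl carbon, C4 and C2. These two carbons are the bridgeheads, joined by three bridges of two atoms each: C1 and C4, C9 and C2, and the oxygen and the carbonyl carbon. The methyl-bearing C2 is bonded to C8, and the hydrogen-bearing C9 to C7.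

The comparison is of electronic energies in the gas phase; a reaction energy is the difference between the separate, relaxed molecules of the two sides; the geometries come from B3LYP-D3(BJ)/def2-SVP and stay the same at both levels. From B3LYP/def2-SVP to B3LYP-D3(BJ)/def2-SVP this step's reaction energy goes from -21.9 kcal/mol to -30.8 kcal/mol; that is a shift of -8.9 kcal/mol. In this class, with 389 steps counted, shifts run from -10.6 kcal/mol to -7.8 kcal/mol in eight cases of ten, with a median of -9.0 kcal/mol; this step is among those counted and lies inside that span. With a further step of this class in hand, the estimate of the reaction energy at B3LYP-D3(BJ)/def2-SVP is the value at B3LYP/def2-SVP less 9.0 kcal/mol; the margin is 1.6 kcal/mol, as far as that span reaches from the median; what the margin covers is the shift's spread among the counted steps, not the error of either level. For this step the rule yields -21.9 kcal/mol less 9.0 kcal/mol, that is -30.9 kcal/mol, against -30.8 kcal/mol at B3LYP-D3(BJ)/def2-SVP, 0.1 kcal/mol away, inside the margin.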